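Start with the drawing on the board, `CC(C)(C)/[CH:9]=[N+:8](/C)[O-:7].N#C[C:1]#[C:6]C#N>>CC(C)(C)[C@@H:9]1[N:8](C)[O:7][C:6](C#N)=[C:1]1C#N`. Which groups sit on the reacting atoms? C9 carries the tert-butyl group, its neighbour N8 carries a methyl group, and C1 and C6 carry one cyano group each. In the second member, `COc1cccc(/[CH:9]=[N+:8](/C)[O-:7])c1`, the 3-methoxyphenyl group stands on C9 in place of the tert-butyl group, and the alkyne `N#C[C:1]#[C:6]C#N` stays the same. The one change therefore sits directly on an atom that gains a bond: C9-C1 forms, O7-C6 forms, C9-N8 drops to a single bond, C1-C6 drops to a double bond, and a five-membered ring closes.

What would you expect from the structures alone? The forecaster reasoned that the filled orbital of the nitrone would meet the empty orbital of the alkyne. It thought that the 3-methoxyphenyl group would lift that filled orbital through conjugation with the carbon-nitrogen double bond. The three methyl groups of the tert-butyl group should get in the way of the alkyne as it approaches C9. The forecaster concluded that the 3-methoxyphenyl member should have the lower barrier, and it judged that the gap would be moderate.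

Unless the sentence names something else, read every energy as electronic energy at ωB97M-V/def2-TZVP on geometries from B3LYP-D3(BJ)/def2-SVP in the gas phase and every barrier as measured from the separated molecules. The blind forecast that the 3-methoxyphenyl member would have the lower barrier holds: the barrier in electronic energy above the separated molecules at ωB97M-V/def2-TZVP//B3LYP-D3(BJ)/def2-SVP in the gas phase for the 3-methoxyphenyl member, 4.8 kcal/mol, is lower than that for the tert-butyl member, 6.3 kcal/mol. On the size of the difference, the blind forecast of 2.5 kcal/mol for the gap by which the 3-methoxyphenyl member would lie below the other, both barriers taken in electronic energy above the separated molecules at ωB97M-V/def2-TZVP//B3LYP-D3(BJ)/def2-SVP in the gas phase, came out 1.0 kcal/mol too large, which counts as a hit. With the two members side by side, the barrier in electronic energy above the separated molecules at ωB97M-V/def2-TZVP//B3LYP-D3(BJ)/def2-SVP in the gas phase of the 3-methoxyphenyl member lies 1.5 kcal/mol below that of the tert-butyl member.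

What happens at the saddle point of each member? By bond order is meant the Wiberg bond order in the IAO basis, by charge the IAO charge, at B3LYP-D3(BJ)/def2-SVP. The transition state is early in both members. Which bond do you ask about at that point? Take C9-C1, the new bond at the changed carbon. In the calculation, the two members are about the same in the share of its change in bond order that C9-C1 has made, the charge on C9, the charge on O7, the charge on C1 and the charge on C6, all at the transition state.

Now turn to O7-C6, the new bond that leaves C9 untouched. Here the optimised structures show that the share of its change in bond order that O7-C6 has made at the transition state of the tert-butyl member, 29%, is smaller than that at the transition state of the 3-methoxyphenyl member, 39%.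

Where does the step end? For the two products, the reaction energy in electronic energy between the separate, relaxed molecules of the two sides at ωB97M-V/def2-TZVP//B3LYP-D3(BJ)/def2-SVP in the gas phase for the tert-butyl member, -55.8 kcal/mol, is lower than that for the 3-methoxyphenyl member, -49.1 kcal/mol.

And what do you see at the level that supplied the geometries? The barrier in electronic energy above the separated molecules at B3LYP-D3(BJ)/def2-SVP in the gas phase for the tert-butyl member, 3.3 kcal/mol, and that for the 3-methoxyphenyl member, 2.9 kcal/mol, are about the same.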